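Which bonds change in `CS[C:3](=[S:2])[O:7][c:4]1ccc(Oc2ccccc2)cc1>>CS[C:3]([S:2][c:4]1ccc(Oc2ccccc2)cc1)=[O:7]`, and what stands on each side of the arrow?

The bond to be made is C4-S2, and the bond to be broken is C4-O7. As drawn, from left to right, this step is a 1,3 shift of an aryl group from oxygen to sulfur in O-aryl thiono compounds.

Let us take the left side of the arrow slowly. The molecule there is a dithiocarbonate, and C3 is its central carbon. Three atoms are bonded to C3: S2 through a double bond, O7 through a single bond, and a second sulfur that carries a methyl group. The double bond to S2 makes a thiocarbonyl group, and S2 has C3 as its one partner. O7 has two partners, C3 and the ring carbon C4. C4 belongs to a benzene ring and bears no hydrogen; its other partners are two ring carbons. The ring position para to C4 carries a phenoxy group, whose oxygen joins this ring to a second, unsubstituted phenyl ring.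

Now the right side of the arrow. The molecule there is a dithiocarbonate too, this time with the aryl group on sulfur. C3 is bonded to O7 through a double bond, which makes a carbonyl group, and to S2 through a single bond. O7 has C3 as its one partner. S2 has two partners, C3 and C4, and each sulfur of this molecule now stands between two carbons. Between the central atoms, O7-C3 rises to a double bond and C3-S2 drops to a single bond.

All energies are electronic energies in the gas phase; reaction energies are differences between the reactant and the product, each at its lowest located minimum; both levels are run on one set of geometries, from B3LYP-D3(BJ)/def2-SVP. From M06-2X/def2-TZVP to ωB97M-V/def2-TZVP this step's reaction energy goes from -14.2 kcal/mol to -15.4 kcal/mol: a shift of -1.2 kcal/mol. Within the class, over 253 counted steps, the median shift is -1.2 kcal/mol, with eight of ten between -1.5 kcal/mol and -1.1 kcal/mol; among those counted, this step lies inside that span. On a further step of the class, the estimate of the reaction energy at ωB97M-V/def2-TZVP is the value at M06-2X/def2-TZVP less 1.2 kcal/mol, allowing 0.3 kcal/mol, as far as that span reaches from the median; the margin is on the shift between the two levels alone, not on how accurate either level is. Worked on this step, -14.2 kcal/mol less 1.2 kcal/mol makes -15.4 kcal/mol: the value at ωB97M-V/def2-TZVP, to the tenth; without the median shift the two values lie 1.2 kcal/mol apart.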